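Notes to self on one boron shift. The forecaster saw only the structures, the bonds that change, the level, the medium and what was asked. It saw no number from the calculation. So start where it started, with the drawing: `C[B:4](C)[CH2:1][C:5](c1ccccc1F)=[O:8]>>C[B:4](C)[O:8][C:5](c1ccccc1F)=[CH2:1]`.

As drawn, from left to right, this step is a 1,3-shift of boron from carbon to oxygen in an alpha-boryl ketone.

Reading the left side: B4 carries two methyl groups and C1, C1 is joined to C5, and C5 carries O8 through a double bond and also bears the ortho-fluorophenyl ring. Reading the right side: B4 still carries its two methyl groups, but its third partner is O8. The bond B4-O8 forms and the bond B4-C1 breaks. Meanwhile C1-C5 rises to a double bond and C5-O8 drops to a single bond. That much anyone can read off the page.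

Now the forecaster's line of thought, kept short. The forecaster reasoned that the two methyl groups would leave B4 with an empty orbital ready to take a lone pair from O8. That should make the approach easy and hold the barrier down. The forecaster argued that the ortho-fluorophenyl group on C5 would pull some electron density from O8 and weaken its donation to B4. It thought the same ring would support the new double bond by conjugation, so it expected a small net increase in the barrier at most. The forecaster reasoned that boron would bond much more strongly to oxygen than to carbon, and that conjugation of the new double bond into the ring would add to that gain. The step should therefore be strongly downhill. A step like that should have a transition state resembling the reactant. The forecaster concluded that the transition state would be early, with B4-C1 stretched moderately from its normal length and B4-O8 still long against its final value.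

Now the calculation, and the energy convention for these notes: barriers are counted from the reactant at its lowest located minimum; unless something else is named they are given in electronic energy, in the gas phase, at B3LYP-D3(BJ)/def2-TZVP//B3LYP-D3(BJ)/def2-SVP. Begin with the two ends of the step, where the calculation has a reaction energy of -15.8 kcal/mol in electronic energy between the separate, relaxed molecules of the two sides at B3LYP-D3(BJ)/def2-TZVP//B3LYP-D3(BJ)/def2-SVP in the gas phase.

Next, the climb between them, with a barrier in electronic energy above the reactant at its lowest located minimum at B3LYP-D3(BJ)/def2-TZVP//B3LYP-D3(BJ)/def2-SVP in the gas phase that comes to 12.2 kcal/mol. The blind forecast of 16.0 kcal/mol for the barrier in electronic energy above the reactant at its lowest located minimum at B3LYP-D3(BJ)/def2-TZVP//B3LYP-D3(BJ)/def2-SVP in the gas phase lies 3.8 kcal/mol over the calculated value.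

On to the geometry, starting at the bond that breaks, with B4-C1 at 1.60 Å at the reactant end of the path. Then comes B4-C1 at 1.89 Å at the transition state. The forecast of 1.95 Å for B4-C1 is 0.06 Å longer than the calculated value and counts as a hit.

The forming bond has B4-O8 at 1.37 Å at the product end of the path. Set beside that stands B4-O8 at 1.56 Å at the transition state. The forecast of 1.75 Å for B4-O8 is 0.19 Å longer than the calculated value.

How far along are the bonds at the top of the climb? For the terms used from here on, by bond order is meant the Wiberg bond order in the IAO basis, by charge the IAO charge, at B3LYP-D3(BJ)/def2-SVP. The two bonds drawn as forming and breaking show a B4-O8 bond order of 0.72 at the transition state and a B4-C1 bond order of 0.55. The two bonds in the carbon-carbon-oxygen chain show a C1-C5 bond order of 1.32 and a C5-O8 bond order of 1.30.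

Charges next, each atom at both points. The calculation has B4 with a charge of 0.37 e at the reactant end of the path and B4 with a charge of 0.33 e at the transition state. Beside these stand O8 with a charge of -0.41 e at the reactant end of the path and O8 with a charge of -0.37 e at the transition state. The carbon that lets go of boron has C1 with a charge of -0.43 e at the reactant end of the path and C1 with a charge of -0.42 e at the transition state.

Back to progress in bond order. B4-O8 has made 59% of its change in bond order, and B4-C1 has made 43% of its change in bond order. At the transition state, B4-C1 is less advanced than B4-O8. The two forming and breaking bonds have made 51% of their change in bond order on average at the transition state. The path runs in one stage. On the look of the transition state: the blind forecast that the transition state would be early does not hold: the transition state is central.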